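`C[O:6][C:5](=O)[CH:4](N)[C:9]#N`

Student: What does it do to the barrier of this fragmentation if the methyl group on C4 is exchanged for an amino group?

Tutor: Let us start from the drawings. The amino member is `C[O:6][C:5](=O)[CH:4](N)[C:9]#N` and the methyl member is `C[O:6][C:5](=O)[CH:4](C)[C:9]#N`. In both, C4 carries a hydrogen, the cyano carbon C9, the ester carbon C5 and the group that varies. The methoxy oxygen O6 sits on C5. The reaction of the amino member reads `C[O:6][C:5](=O)[CH:4](N)[C:9]#N>>N[CH:4]=[C:5]=O.C[O:6][C:9]#N`. O6-C9 forms, while C4-C9 breaks and C5-O6 breaks, and C4-C5 rises to a double bond. The reacting atoms C4, C5, O6 and C9 close a ring of four atoms at the transition state. The varied group stands directly on C4, an atom that gives up its bond to C9.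

What would one expect from the structures alone? The forecaster reasoned that C4 should feed electron density into the developing C4-C5 double bond and help to push O6 off C5. It reasoned that the lone pair of an amino group could do this, while a methyl group would offer only weak help. The forecaster thought that the amino group might also stabilise the reactant somewhat, but it judged that the transition state would profit from the donor to a greater degree. The amino member was expected to have the lower barrier by a clear margin.

One convention is needed for the energies: barriers are counted from the minimum at the reactant end of the path; unless something else is named they are given in electronic energy, in the gas phase, at ωB97M-V/def2-TZVP//B3LYP-D3(BJ)/def2-SVP. On the order of the two barriers, the blind forecast that the amino member would have the lower barrier holds: the barrier in electronic energy above the minimum at the reactant end of the path at ωB97M-V/def2-TZVP//B3LYP-D3(BJ)/def2-SVP in the gas phase for the amino member, 82.5 kcal/mol, is lower than that for the methyl member, 86.0 kcal/mol. The barrier in electronic energy above the minimum at the reactant end of the path at ωB97M-V/def2-TZVP//B3LYP-D3(BJ)/def2-SVP in the gas phase of the amino member lies 3.5 kcal/mol below that of the methyl member. As to the size of that difference, the blind forecast of 6.0 kcal/mol for the gap by which the amino member would lie below the other, both barriers taken in electronic energy above the minimum at the reactant end of the path at ωB97M-V/def2-TZVP//B3LYP-D3(BJ)/def2-SVP in the gas phase, came out 2.5 kcal/mol too large.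

Now look at each saddle point. For what comes next, bond orders are Wiberg bond orders in the IAO basis, at B3LYP-D3(BJ)/def2-SVP. The group stands on C4. The bond to ask about is C4-C9. In the amino member, at the transition state of the amino member, C5-O6 is further along than C4-C9, and O6-C9 is further along than C4-C9 at the transition state of the amino member. Within the same structure, at the transition state of the amino member, C5-O6 is further along than O6-C9. Turning to the methyl member, C5-O6 is further along than C4-C9 at the transition state of the methyl member, and O6-C9 is further along than C4-C9 at the transition state of the methyl member. Then comes the ester bond, where the optimised structures have C5-O6 at 2.04 Å at the transition state of the amino member and C5-O6 at 2.01 Å at the transition state of the methyl member. For the remaining quantities, the two members are about the same in the O6-C9 distance, the C4-C9 distance, the mean share of their change in bond order that the three forming and breaking bonds have made and the synchronicity, all at the transition state. On the position along the path, the transition state is central in both members. Where does the step end? In the calculation, the reaction energy in electronic energy between the minima at the two ends of the path at ωB97M-V/def2-TZVP//B3LYP-D3(BJ)/def2-SVP in the gas phase for the methyl member, 50.2 kcal/mol, and that for the amino member, 49.9 kcal/mol, are about the same.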